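The drawn structures set the case: `O=C1CCCN1[CH2:5][c:2]1cc(Cl)c2cccnc2c1O.O=C1c2ccccc2C(=O)[N:8]1[O:4]>>O=C1CCCN1[CH:5][c:2]1cc(Cl)c2cccnc2c1O.O=C1c2ccccc2C(=O)[N:8]1[OH:4]`. The lactam ring of the substrate is five-membered, and so is the imide ring of the phthalimide oxyl. In the substrate, C5 is a methylene carbon joined to the lactam nitrogen and to C2 of the chlorinated quinoline ring system. A hydroxyl group stands on the ring carbon next to C2. In the phthalimide oxyl, O4 sits on N8, and N8 lies between two carbonyl groups. Across the arrow, C5-H5 breaks and H5-O4 forms. In kind, the step is a hydrogen atom transfer to the phthalimide N-oxyl radical.

The forecaster was shown the structures, the bonds that change, the method and the questions, and no number. The forecaster judged C5 to be doubly activated. It expected the radical at C5 to delocalise into the chlorinated ring through C2. The lactam nitrogen's lone pair should give further stabilisation, although the carbonyl group should partly tie it up. The C5-H5 bond should therefore be distinctly weaker than the same kind of bond at a simple benzylic position. The forecaster reasoned that the two imide carbonyl groups made the oxyl radical reactive. The electrophilic oxygen should also be well matched to the nitrogen-substituted carbon, and polar character at the saddle point should lower the barrier somewhat. The forecaster expected this activation to reduce the barrier found for a plain benzylic carbon. It also reasoned that the two partners would lose part of their binding on reaching the aligned geometry. For the lengths, the forecaster reasoned that a normal oxygen-hydrogen bond was shorter than a carbon-hydrogen bond. A balanced transfer should then leave H5-O4 somewhat shorter than C5-H5.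

Counting starts at the two partners' complex, with gas-phase electronic energy. The origin of both geometries and energies is the neural network potential OrbMol v2. The potential approximates ωB97M-V with def2-TZVPD. Each electronic energy holds a correction from a small network taught on like steps at the potential's target DFT level.

The energy of the step overall is a -0.5 kcal/mol reaction energy, between the minima at either end, with the products still together as one complex. For the transition state, the computation returns an activation barrier of 22.5 kcal/mol. The blind forecast of 10.0 kcal/mol for the barrier proved 12.5 kcal/mol too low. Only one starting arrangement and conformer of the partners was followed.

The geometry begins with the breaking bond. The optimised structures have C5-H5 measuring 1.09 Å at the reactant end and C5-H5 at 1.29 Å at the transition state. The guess of 1.28 Å for C5-H5 came out 0.01 Å too short.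

Two neighbouring bonds belong in the same comparison. Between C5 and the ring, the computed structures show C5-C2 at 1.51 Å at the path's reactant end, C5-C2 at 1.47 Å in the transition state and C5-C2 at 1.40 Å at the product end of the path. Within the imide fragment, they show N8-O4 of length 1.25 Å at the path's start, N8-O4 at 1.32 Å at the saddle point and N8-O4 at 1.37 Å at the product end.

The new bond to H5 remains. The hydroxy imide product has H5-O4 measuring 0.98 Å at the end of the path, and the saddle point has H5-O4 at 1.27 Å at the saddle point. The forecast of 1.24 Å for H5-O4 turned out 0.03 Å too short. Zero-point energy is missing from the electronic energies, while a hydrogen moves in this step. The drawing leaves out a hydrogen bond from the former H5 to a hydroxyl oxygen, present at the end.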